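I start with what is drawn. The azide is `CC(C)[N:2]=[N+:3]=[N-:5]`. N2 carries the isopropyl group, N3 sits in the middle of the chain with a formal plus charge, and N5 is the bare terminal nitrogen with a formal minus charge. The other molecule is `FC(F)(F)OC[C:7]#[CH:6]`. C6 and C7 share a triple bond. C6 carries a hydrogen. C7 carries a methylene group, and that methylene leads through an oxygen to a trifluoromethyl group. So the two ends of the nitrogen chain differ, and the two ends of the triple bond differ.

Each end of the nitrogen chain has to bond to one end of the triple bond, so a ring of five members closes. That allows two pairings, and I write both down.

One pairing is `CC(C)[N:2]=[N+:3]=[N-:5].FC(F)(F)OC[C:7]#[CH:6]>>CC(C)[n:2]1[n:3][n:5][c:7](COC(F)(F)F)[cH:6]1`. Here N2-C6 forms and N5-C7 forms. The carbon with the substituent lands on the terminal nitrogen, and the product is `CC(C)n1cc(COC(F)(F)F)nn1`. I call this the substituted carbon at terminal nitrogen path. The other pairing is `CC(C)[N:2]=[N+:3]=[N-:5].FC(F)(F)OC[C:7]#[CH:6]>>CC(C)[n:2]1[n:3][n:5][cH:6][c:7]1COC(F)(F)F`. Here N2-C7 forms and N5-C6 forms. The carbon with the substituent lands on the nitrogen with the isopropyl group, and the product is `CC(C)n1nncc1COC(F)(F)F`, with the two groups on neighbouring ring atoms. I call this the substituted carbon at substituted nitrogen path.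

Same atoms, same ring size, two different pairs of bonds. I fix one term now: by bond order is meant the Wiberg bond order in the IAO basis, at B3LYP-D3(BJ)/def2-SVP. Three things are open. How long are the new bonds at each transition state? How far has each one come? How high is each barrier? I take them in that order.

I walk the terminal nitrogen path up to its saddle point. There the reacting atoms form a ring of five. The optimised structure has lengths of 2.13 Å for N2-C6 and 2.25 Å for N5-C7 at the transition state of the substituted carbon at terminal nitrogen path. N2-C6 has covered 23% of the way to its product bond order, and N5-C7 has covered 20% of the way to its product bond order.

Now I swap the pairing and walk the other path. The calculation has lengths of 2.21 Å for N2-C7 and 2.13 Å for N5-C6 at the transition state of the substituted carbon at substituted nitrogen path. N2-C7 has covered 21% of the way to its product bond order, and N5-C6 has covered 23% of the way to its product bond order.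

Now the heights. Energies are given in electronic energy at ωB97M-V/def2-TZVP//B3LYP-D3(BJ)/def2-SVP in the gas phase and a barrier is counted from the separated molecules, unless something else is named. With that settled, the barrier in electronic energy above the separated molecules at ωB97M-V/def2-TZVP//B3LYP-D3(BJ)/def2-SVP in the gas phase on the substituted carbon at substituted nitrogen path, 16.6 kcal/mol, and that on the substituted carbon at terminal nitrogen path, 16.5 kcal/mol, are about the same.

Where does that leave the fork? The barrier in electronic energy above the separated molecules at ωB97M-V/def2-TZVP//B3LYP-D3(BJ)/def2-SVP in the gas phase of the substituted carbon at terminal nitrogen path and that of the substituted carbon at substituted nitrogen path lie 0.1 kcal/mol apart, which counts as about the same. The substituted carbon at terminal nitrogen path and the substituted carbon at substituted nitrogen path lie too close to name a winner.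

I turn to the two saddle points themselves, one question at a time. Which new bond is the shorter in each? N2-C6 at the transition state of the substituted carbon at terminal nitrogen path, 2.13 Å, is shorter than N5-C7, 2.25 Å. N5-C6 at the transition state of the substituted carbon at substituted nitrogen path, 2.13 Å, is shorter than N2-C7, 2.21 Å.

And on the bond-order measure? At the transition state of the substituted carbon at terminal nitrogen path, N2-C6 and N5-C7 are about equally far along. N5-C6 and N2-C7 are about equally far along at the transition state of the substituted carbon at substituted nitrogen path.

Where on the way from the two molecules to the ring does the saddle point stand? The transition state is early in both paths.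

What about the far end of each path? The reaction energy in electronic energy between the separate, relaxed molecules of the two sides at ωB97M-V/def2-TZVP//B3LYP-D3(BJ)/def2-SVP in the gas phase on the substituted carbon at substituted nitrogen path, -77.8 kcal/mol, and that on the substituted carbon at terminal nitrogen path, -78.0 kcal/mol, are about the same.

The calculation also holds another pair of barriers, and I set them down now. The barrier in electronic energy above the separated molecules at B3LYP-D3(BJ)/def2-SVP in the gas phase on the substituted carbon at substituted nitrogen path, 9.6 kcal/mol, is lower than that on the substituted carbon at terminal nitrogen path, 11.0 kcal/mol.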